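What barrier and what kind of transition state belong to the rearrangement `C=[CH:9][C:3]1(OC)[N:5]=[C:4]1C>>C=[CH:9][C:4]1(C)[N:5]=[C:3]1OC`?

The forecaster thought of a shift of the vinyl group from one ring carbon to its neighbour. Both structures hold a three-membered ring of two carbons and one nitrogen. In the reactant C3 carries the methoxy group and the vinyl group, and C4 carries the methyl group and the double bond to N5. In the product C4 carries the vinyl group and the methyl group, and C3 carries the methoxy group and the double bond to N5. So C3-C9 breaks and C4-C9 forms, while C3-N5 rises to a double bond and C4-N5 drops to a single bond.

The forecaster pictured a bridged transition state with C9 partially bonded to both C3 and C4. The forecaster reasoned that the methoxy oxygen would have little to conjugate with on the saturated C3 of the reactant. The forecaster argued that its lone pair would donate into the carbon-nitrogen double bond of the product. It reasoned that the vinyl group would keep the same conjugation on either saturated carbon, and it judged the swap of the methyl group to be of little consequence. The forecaster concluded that the step would be clearly exothermic. The forecaster inferred an early transition state from that. The breaking C3-C9 bond should be stretched modestly at that point, and the forming C4-C9 bond should still be long. The forecaster reasoned that a shift of a carbon group on a ring this small would carry a real cost in energy.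

Now the calculation. For the numbers to come, unless something else is named, an energy here is an electronic energy at M06-2X/def2-TZVP on geometries from B3LYP-D3(BJ)/def2-SVP in the gas phase, and a barrier is counted from the minimum at the reactant end of the path. How high is the climb? In the calculation, the barrier in electronic energy above the minimum at the reactant end of the path in the gas phase, always with the saddle point and the minima on both sides as optimised at B3LYP-D3(BJ)/def2-SVP, comes to 87.6 kcal/mol at B3LYP-D3(BJ)/def2-SVP, 91.6 kcal/mol at ωB97M-V/def2-TZVP and 91.4 kcal/mol at M06-2X/def2-TZVP. As to the height, the blind forecast of 38.0 kcal/mol for the barrier in electronic energy above the minimum at the reactant end of the path at M06-2X/def2-TZVP//B3LYP-D3(BJ)/def2-SVP in the gas phase came out 53.4 kcal/mol too low. The calculation then returns a reaction energy in electronic energy between the minima at the two ends of the path at M06-2X/def2-TZVP//B3LYP-D3(BJ)/def2-SVP in the gas phase that comes to -0.5 kcal/mol. At this level, the step is less exothermic than the forecaster expected.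

What moves at the saddle point? The optimised structure has a single imaginary frequency of 967i cm-1. C3-C9 makes up 56% of the stretching of the two forming and breaking bonds in the imaginary mode, and C4-C9 makes up 44% of the stretching of the two forming and breaking bonds in the imaginary mode.

The breaking bond shows a C3-C9 distance of 1.49 Å at the reactant end of the path and a C3-C9 distance of 2.29 Å at the transition state. The forecast of 1.90 Å for C3-C9 came out 0.39 Å too short. The forming bond shows a C4-C9 distance of 1.48 Å at the product end of the path and a C4-C9 distance of 2.32 Å at the transition state. On this distance, the forecast of 2.15 Å for C4-C9 came out 0.17 Å too short.

For the electronic side of the step, charges are IAO charges and bond orders are Wiberg bond orders in the IAO basis, at B3LYP-D3(BJ)/def2-SVP. Where does the charge go? The vinyl carbon pairs C9 with a charge of -0.15 e at the reactant end of the path with C9 with a charge of -0.40 e at the transition state. The ring carbon that gives up the vinyl group pairs C3 with a charge of 0.26 e at the reactant end of the path with C3 with a charge of 0.41 e at the transition state. Its neighbour pairs C4 with a charge of 0.15 e at the reactant end of the path with C4 with a charge of 0.23 e at the transition state.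

How far have the four changing bonds come? The computed saddle point has a bond order of 0.20 for C4-C9 and a bond order of 0.20 for C3-C9. The two ring bonds to nitrogen stand at a bond order of 1.14 for C3-N5 and a bond order of 1.22 for C4-N5. C3-C9 stands at 81% of its change in bond order, and C4-C9 stands at 18% of its change in bond order. The path runs in one stage, and at the transition state, C3-C9 is further along than C4-C9. On average the two forming and breaking bonds stand at 49% of their change in bond order at the transition state, with a synchronicity of 0.37 at the transition state. Regarding its position along the path, the blind forecast that the transition state would be early does not hold: the transition state is central.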